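`NC(N)=NC(=O)c1n[c:2]([I:4])c(Oc2ccc3cccnc3c2)nc1N.[Cu:1]<-1(<-[n]2c(cccc2)-c2cccc[n]21)[N:3]1CCCC1=O`

A: Our organic partner is an iodopyrazine, with I4 bound at C2, a quinolinyloxy group on the neighbouring ring carbon, and an amino group and an acyl guanidine elsewhere on the ring. Here is the step: `NC(N)=NC(=O)c1n[c:2]([I:4])c(Oc2ccc3cccnc3c2)nc1N.[Cu:1]<-1(<-[n]2c(cccc2)-c2cccc[n]21)[N:3]1CCCC1=O>>[Cu:1]<-1([N:3]2C(CCC2)=O)([I:4])(<-[n]2ccccc2-c2[n]1cccc2)[c:2]1c(nc(c(C(=O)N=C(N)N)n1)N)Oc1cc2ncccc2cc1`.

B: And what sits on the metal? In the starting complex Cu1 bears bipyridine and a deprotonated pyrrolidinone. Bipyridine holds Cu1 through both of its ring nitrogens, and the lactam ring holds it through N3.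

A: Where is the iodide in all this? At the start the two molecules form one complex. The aryl halide is not yet bound to Cu1 at the start, and its approach is part of the climb.

B: Which bonds change? As the drawing has it, Cu1-C2 and Cu1-I4 form while C2-I4 breaks. At the finish Cu1 carries C2, I4, N3 and both bipyridine nitrogens.

A: What happens here is the cleavage of an aryl-halogen bond at a neutral copper complex, an oxidative addition. The complex was taken as a singlet throughout.

B: OrbMol v2 (a neural network potential) supplied both energies and geometries. Let us take the forecast first.

A: The forecaster saw the structures, the type of step, the method and a remark on the start, and no number. The forecaster judged Cu1 an electron-rich centre, fed by the bipyridine nitrogens and the amidate nitrogen N3, and able to donate into the carbon-iodine antibonding orbital. It reasoned that the electron-poor pyrazine, drained further by the acyl guanidine and with a ring nitrogen beside C2, made this iodide unusually receptive. It expected the aryloxy oxygen to withdraw and add some crowding, while the quinolinyl group simply rotated away. It still judged the step costly, as copper resisted giving up its filled shell, and it expected a crowded, uphill product, with the new bonds to C2 and I4 offsetting much of the loss. It reasoned that contacts between the complex and the arene, perhaps hydrogen bonds from the guanidine to the amidate oxygen, stabilised the start and added to the climb. It expected a late, three-centred saddle point, with the bond from Cu1 to C2 almost formed and the carbon-iodine bond well stretched.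

B: Now the calculation. OrbMol v2 approximates ωB97M-V/def2-TZVPD; a small network taught at this level on like steps corrected its electronic energies. Zero-point energy is left out of the electronic energies.

A: Gas-phase electronic energy is meant, measured from the first minimum. The step has an activation barrier of 19.9 kcal/mol. The barrier is counted from one conformer and arrangement of the partners, and a lower one is not ruled out. On the barrier the forecaster gave 23.0 kcal/mol, which is 3.1 kcal/mol too high.

B: And the finish? The end lies 11.7 kcal/mol above the start. On the end minus the start the forecaster said 8.0 kcal/mol, which is 3.7 kcal/mol too low. The profile also holds a return barrier of 8.2 kcal/mol.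

A: What happens to the breaking bond? At the outset C2-I4 is 2.09 Å, at the top 2.42 Å, at the finish 3.05 Å. The guess for C2-I4 in the transition structure, 2.45 Å, was 0.03 Å too long.

B: And the forming bonds? Cu1-C2 is 2.06 Å at the top and 1.89 Å at the finish. The guess for Cu1-C2 at the transition state, 2.00 Å, proved 0.06 Å too short. At the top Cu1-I4 is 2.55 Å, at the finish 2.51 Å.

A: What about the rest of the metal's surroundings? The angle C2-Cu1-I4 runs from 62° at the top to 87° at the finish. At the top Cu1-N3 is 1.97 Å, at the finish 1.90 Å. At the top the angle N3-Cu1-C2 is 92°, at the finish 83°.

B: The other steps of the cycle were not calculated. At the end of this step one nitrogen of the chelating ligand is held only loosely by copper.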